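In `C[C:6]1=[CH:8][C@@H:1](c2cccnc2)[O:9]1>>C[C:6](/[CH:8]=[CH:1]/c1cccnc1)=[O:9]`, a methyl group sits on C6, one hydrogen stands on C8, and C1 carries one hydrogen and a pyridyl group, bonded through the ring carbon two bonds from the pyridine nitrogen. As drawn, from left to right, this step is a four-electron ring opening of a 2H-oxete. The reactant `C[C:6]1=[CH:8][C@@H:1](c2cccnc2)[O:9]1` is a four-membered ring of O9, C6, C8 and C1, with a carbon-carbon double bond between C6 and C8 and with O9 joining C6 to C1. C1 is the one stereocentre drawn in it. The product `C[C:6](=[O:9])/[CH:8]=[CH:1]/c1cccnc1` is an open-chain enone, a methyl ketone with C6 as its carbonyl carbon. The pyridyl group on C1 and the acetyl unit on C8 are drawn trans across the alkene. O9-C1 breaks. O9-C6 rises to a double bond. C6-C8 drops to a single bond. C8-C1 rises to a double bond. As its zero a barrier has the reactant at its lowest located minimum; a solvent model enters by single points alone, on the geometries optimised in the gas phase; barriers are told in electronic energy, at B3LYP-D3(BJ)/def2-SVP. From the gas phase to a conductor-like polarizable continuum model of acetonitrile this step's barrier goes from 18.4 kcal/mol to 16.9 kcal/mol, and the shift is -1.5 kcal/mol. Among the steps counted for the class, 318 in all, the shifts centre on a median of -1.7 kcal/mol, with eight of ten inside -2.4 kcal/mol to -0.8 kcal/mol; this step belongs to those counted and lies within that span. Should a further step of the class come up, take 1.7 kcal/mol off the value in the gas phase, and the result estimates that step's barrier in the conductor-like model of acetonitrile; the margin on that is 0.9 kcal/mol, the span's greatest distance from the median; such a margin leaves the continuum model's own error aside; with 0.9 kcal/mol of margin on 1.7 kcal/mol, eight cases of ten share the sign of the shift, while its size runs from -2.4 kcal/mol to -0.8 kcal/mol. Taking this step as the case, 18.4 kcal/mol less 1.7 kcal/mol is 16.7 kcal/mol; in the conductor-like model of acetonitrile the calculation finds 16.9 kcal/mol; the two lie 0.2 kcal/mol apart, inside the margin; had nothing been taken off, 1.5 kcal/mol would lie between the two.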